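From `CN(C)C(=O)[N-:4]/[N+:8](C)=[N:5]/C.[CH:2]#[CH:7]>>CN(C)C(=O)[N:4]1[N:8](C)[N:5](C)[CH:2]=[CH:7]1`, the bonds to be made are N5-C2 and N4-C7; of the bonds already present, N5-N8 drops to a single bond and C2-C7 drops to a double bond.

As drawn, from left to right, this step is a 1,3-dipolar cycloaddition of an azimine to an alkyne.

The azimine is a chain of three nitrogens, N4, N8 and N5. N4, at one end, carries the formal negative charge and a carbonyl group, whose carbon also bears a dimethylamino group. N8, the middle nitrogen, carries the formal positive charge and a methyl group. N5, at the other end, carries a methyl group. The alkyne is acetylene itself, with one hydrogen on each of C2 and C7.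

The product is a single five-membered ring, with the atoms in the sequence N4, N8, N5, C2, C7, and C7 joined back to N4. The formal charges of the azimine are gone from this molecule, and each of the three ring nitrogens has three neighbours, all joined by single bonds. The one multiple bond in the ring is C2-C7.

Each reaction energy is taken between the separate, relaxed molecules of the two sides; electronic energies in the gas phase are used throughout; both levels are run on one set of geometries, from B3LYP-D3(BJ)/def2-SVP.

At B3LYP/def2-SVP this step's reaction energy is -52.6 kcal/mol; at B3LYP-D3(BJ)/def2-SVP it is -59.1 kcal/mol; the shift is -6.5 kcal/mol.

Among the 413 steps counted for this class, the median shift is -8.1 kcal/mol, with eight of ten between -9.8 kcal/mol and -6.8 kcal/mol; this step, one of those counted, lies over that span.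

As to a further step of the class, the class's rule gives its reaction energy at B3LYP-D3(BJ)/def2-SVP as the one at B3LYP/def2-SVP less 8.1 kcal/mol, with a margin of 1.7 kcal/mol, that span's farthest reach from its median; that margin is on the change of level alone.

Worked on this step, -52.6 kcal/mol less 8.1 kcal/mol makes -60.7 kcal/mol; at B3LYP-D3(BJ)/def2-SVP the calculation gives -59.1 kcal/mol, a gap of 1.6 kcal/mol, inside the margin; since the margin is the span's longer side, a step beyond the end nearer the median can still lie inside it.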